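`[CH:9]#[N+:7][CH2-:6].CC(=O)[C:5](C)=[CH2:1]>>CC(=O)[C@:5]1(C)[CH:9]=[N:7][CH2:6][CH2:1]1`

`[CH:9]#[N+:7][CH2-:6].C[C:5](C=O)=[CH2:1]>>C[C@@:5]1(C=O)[CH:9]=[N:7][CH2:6][CH2:1]1`

The pair shown is made of two reactions of a single class: from left to right as drawn, a 1,3-dipolar cycloaddition of a nitrile ylide to an alkene each time.

Same in the acetyl member and the formyl member: the left-hand side holds two molecules, the nitrile ylide, with atoms C9, N7 and C6, and an alkene with its double bond C5-C1. The right-hand side holds one molecule, a five-membered ring of C5, C9, N7, C6 and C1. Two bonds are new there, for both members: C9-C5 and C6-C1. C5-C1 drops to a single bond, and the ylide's triple bond appears as a double bond in the ring. No two atoms bonded on the left-hand side are parted on the right-hand side. Changed group: acetyl in the acetyl member, formyl in the formyl member. Note its place: on C5 on the left-hand side, as a substituent of the alkene, and on C5 on the right-hand side, as a substituent of the ring. That is right on an atom whose bonds change.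

At neither level is a structure relaxed again: reactants and products stand as optimised at B3LYP-D3(BJ)/def2-SVP; right-hand side less left-hand side, taken between the separate, relaxed molecules of the two sides: that is either member's reaction energy; gas phase and electronic energy are common to the four reaction energies; reaction energies are ranked with their signs, the more negative being the lower, and not ranked at 1.0 kcal/mol or less apart.

Taken at B3LYP-D3(BJ)/def2-SVP, the reaction energy is -66.3 kcal/mol in the acetyl member's case and -64.5 kcal/mol in the formyl member's; the difference comes to 1.8 kcal/mol, and the lower value belongs to the acetyl member.

At ωB97M-V/def2-TZVP the reaction energy of the acetyl member is -72.9 kcal/mol and that of the formyl member -71.4 kcal/mol; the difference comes to 1.5 kcal/mol, and the lower value belongs to the acetyl member.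

On paper, the formyl member's reaction forwards and the acetyl member's backwards add up to an exchange, whose energy is the formyl member's reaction energy less the acetyl member's.

The acetyl member's reaction energy shifts by -6.6 kcal/mol between B3LYP-D3(BJ)/def2-SVP and ωB97M-V/def2-TZVP; the formyl member's shifts by -6.9 kcal/mol; the difference between the two changes by 0.3 kcal/mol, from +1.8 kcal/mol to +1.5 kcal/mol.

From 176 reactions of this class 149 pairs were formed and counted: the median sizes are 6.7 kcal/mol for the shift of a reaction energy and 0.5 kcal/mol for the change of a difference; in eight pairs out of ten the change stays at 1.1 kcal/mol or less; a lower member is named at B3LYP-D3(BJ)/def2-SVP in 115 pairs; at ωB97M-V/def2-TZVP that member stays lower in 108, gives way in none, and the call is too close in 7; this pair is part of that count.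

For one more pair from the class, no correction is applied: the difference at B3LYP-D3(BJ)/def2-SVP is taken over at ωB97M-V/def2-TZVP, and eight times out of ten that misses by 1.1 kcal/mol or less; the ranking is kept in 108 of 115 ranked pairs; the 0.5 kcal/mol of a difference compares with 6.7 kcal/mol for a reaction energy on its own: at least double; what is measured is the change of level, not the error of either level.

In this pair the difference changes by 0.3 kcal/mol, within the rule's 1.1 kcal/mol; and the acetyl member keeps the lower reaction energy from B3LYP-D3(BJ)/def2-SVP to ωB97M-V/def2-TZVP.

How often such an estimate holds was counted on some computed cases of the class; for further cases it may hold less often.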